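The bonds to make and break stand in this reaction: `CO[c:7]1o[cH:9][cH:3][cH:5]1.COC(=O)[CH:8]=[O:6]>>COC(=O)[C@H:8]1[C@@:7]2(OC)O[C@H:9]([CH:3]=[CH:5]2)[O:6]1`. The step drawn here, read from left to right, is a hetero-Diels-Alder reaction of a diene with a heterodienophile. Two new bonds have to be made, C7-C8 and C9-O6, and no bond comes apart entirely; four others change order. The diene is a methoxyfuran. Its four ring carbons run C7, C5, C3, C9, and the ring oxygen joins C9 to C7 to close the five-membered ring. C7 carries the methoxy group and no hydrogen, while C5, C3 and C9 carry one hydrogen each. Drawn with localised double bonds, the furan has them on C7-C5 and C3-C9, with C5-C3 single between them. The heterodienophile is methyl glyoxylate. Its aldehyde carbon C8 carries one hydrogen and the methyl ester group, and its aldehyde oxygen O6 is double-bonded to C8. The two ends of this carbon-oxygen double bond meet the two ends of the diene: C8 forms a new bond to C7, the carbon with the methoxy group, and O6 forms a new bond to C9, the carbon with a hydrogen. C8-O6 drops to a single bond. C7-C5 and C3-C9 each drop to a single bond, and C5-C3 rises to a double bond. The product is bicyclic: a new six-membered ring of C7, C8, O6, C9, C3 and C5, bridged between C7 and C9 by the furan oxygen. C9 now bears two oxygens, and C7 bears two oxygens and two carbons. Gas phase, electronic energies, barriers from the separated molecules; the geometries come from B3LYP-D3(BJ)/def2-SVP. The transition state computed for this step is the exo one. From M06-2X/def2-TZVP to ωB97M-V/def2-TZVP this step's barrier goes from 19.9 kcal/mol to 19.6 kcal/mol: by -0.3 kcal/mol. Eight of ten of the 638 steps of its class computed alike show a move between -1.2 kcal/mol and +0.8 kcal/mol, with a median of -0.2 kcal/mol: this step lies inside that span. The class's median move, -0.2 kcal/mol, is small: what counts on a next step of this class computed alike is the allowance: the barrier at M06-2X/def2-TZVP with the median added came within 1.0 kcal/mol of the barrier at ωB97M-V/def2-TZVP in eight of ten or more of these steps. Tried on this step: 19.7 kcal/mol expected, 19.6 kcal/mol found at ωB97M-V/def2-TZVP: off by 0.1 kcal/mol, inside the allowance.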